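`[CoH:3]<-1(<-[C-]#[O+])(<-[C-]#[O+])(<-[CH2:5]=[CH:1]1[C@@H]1OC(/C=C/c2ccc(cc2)-c2ccccc2)=N[C@H]1CO)<-[C-:2]#[O+]`

The organic partner is an oxazoline ring, and it is bound to cobalt Co3 through the vinyl group on its ring carbon next to oxygen, whose carbons are C1 and C5: `[CoH:3]<-1(<-[C-]#[O+])(<-[C-]#[O+])(<-[CH2:5]=[CH:1]1[C@@H]1OC(/C=C/c2ccc(cc2)-c2ccccc2)=N[C@H]1CO)<-[C-:2]#[O+]>>[Co:3](<-[C-]#[O+])(<-[C-:2]#[O+])(<-[C-]#[O+])[CH2:5][CH2:1][C@H]1[C@H](CO)N=C(O1)/C=C/c1ccc(-c2ccccc2)cc1`. The ring carbon next to nitrogen carries a hydroxymethyl group, and the ring carbon between oxygen and nitrogen carries a biphenylethenyl group. An arrow marks a ligand atom that lends electrons to the metal, and arrows from neighbouring carbons stand together for one side-on hold. The ligands on Co3 at the start include three carbon monoxide ligands. C2 is the carbon of such a ligand, and H3 is bonded directly to Co3. Read from the drawing, the start is a cobalt hydride that holds an alkene, and the end is a cobalt alkyl in which C5 is bonded to Co3 and the former H3 sits on C1. The oxazoline ring and its other groups stay the same in both drawings. What happens here is a hydride shift from cobalt to the inner carbon of a bound alkene. C1-H3 forms, and Co3-H3 and Co3-C1 pass into an agostic contact. Behind the energies and coordinates stands OrbMol v2 (a neural network potential); OrbMol v2 aims to copy ωB97M-V/def2-TZVPD, and a small network trained at that level on similar steps corrected geometries and energies alike.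

The drawing leaves several matters open. How does the alkene lie against the bond from Co3 to H3 along the way? At the start the alkene lies across the line from Co3 to H3, and at the saddle point it is still partly turned. Where does C2 stand relative to H3? On Co3, C2 starts opposite H3, and at the end it stands beside H3. Does the drawing of the end tell all that holds H3 and C1? At the end H3 and C1 are held by Co3 in an agostic contact that is not drawn. Which spin state do the points carry? All three points were treated with paired spins, as a singlet. Do other arrangements around the metal enter the study? Forms with the ligands rearranged were not computed. Do other parts of the organic partner get a trial? No other reactive group of the molecule was examined.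

The shape comes next, starting with the moving hydrogen. Co3-H3 passes from 1.47 Å at the outset to 1.49 Å at the top and to 1.74 Å at the finish. C1-H3 moves from 1.66 Å at the top to 1.17 Å at the finish. The alkene carbons and their contacts with the metal follow. At the top Co3-C1 is 2.11 Å; it is 2.08 Å at the outset and 2.22 Å at the finish. C1-C5 is 1.41 Å at the top, against 1.39 Å at the outset and 1.50 Å at the finish. At the top Co3-C5 is 2.05 Å, at the finish 1.97 Å. The carbonyl carbon C2 comes after them. Co3-C2 is 1.84 Å at the outset, 1.79 Å at the top and 1.77 Å at the finish. The angles complete the picture of the moving hydrogen. The angle C5-Co3-H3 is 86° at the top, and the angle Co3-H3-C1 measures 84° at the top.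

The energies close the walk. Gas-phase electronic energy is meant, counted from the starting form. The step passes over a saddle point 7.6 kcal/mol above the start. The path was traced from a single initial conformer. The end minus the start comes to -0.9 kcal/mol, and the two count as level. Zero-point energy is missing from the electronic energies, while a hydrogen moves in this step. The calculation did not choose which carbon ends on cobalt; the drawing set it.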